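`COC(=O)[N-:8]/[N+:4](C)=[N:2]/C.C[C:5]#[C:7]C(F)F`

N2-C7 and N8-C5 are the two bonds to be made in `COC(=O)[N-:8]/[N+:4](C)=[N:2]/C.C[C:5]#[C:7]C(F)F>>COC(=O)[N:8]1[N:4](C)[N:2](C)[C:7](C(F)F)=[C:5]1C`. Nothing has to break outright: N2-N4 drops to a single bond and C7-C5 drops to a double bond.

What does each partner bring? `C/[N:2]=[N+:4](\C)[N-:8]C(=O)OC` is a chain of three nitrogens. N8 at one end carries the formal negative charge and the ester group. N4 in the middle carries the formal positive charge and a methyl group, and it is joined to N2 by a double bond. N2 at the other end carries a methyl group of its own. `C[C:5]#[C:7]C(F)F` is an alkyne: C5 carries a methyl group, C7 a difluoromethyl group, and the triple bond lies between them.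

Which end of the chain meets which carbon? The labels settle that. N2, the end with the methyl group, ends up on C7, the carbon with the difluoromethyl group. N8, the end with the ester group, ends up on C5, the carbon with the methyl group.

What stands at the end of the step? `COC(=O)[N:8]1[C:5](C)=[C:7](C(F)F)[N:2](C)[N:4]1C` has a ring of five atoms: N8, N4, N2, C7 and C5, in that sequence. The three nitrogens stand in a row of single bonds, and the one double bond of the ring lies between C5 and C7. Each of the five ring atoms carries one group outside the ring. The formal charges of the chain are gone: every ring atom is neutral as drawn.

Does anything leave? No atom is lost: every atom of both partners stays in the one product.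

How high is the pass on the way from the two partners to this ring?

Energies are electronic, at B3LYP-D3(BJ)/def2-SVP; the barrier is counted from the complex of the two partners; each number in a solvent rests on single points at the gas-phase geometries and is set against the gas phase; 0.5 kcal/mol or less counts as about the same. The computed step has a barrier of 17.8 kcal/mol in the gas phase. In the conductor-like model acetonitrile raises the barrier by 0.5 kcal/mol and toluene raises it by 0.3 kcal/mol: both count as about the same as in the gas phase. In SMD acetonitrile raises the barrier by 0.2 kcal/mol and toluene leaves it unchanged to the tenth of a kcal/mol: both count as about the same as in the gas phase. Which of the two continuum models is used, the conductor-like one or SMD, moves the barrier by no more than 0.5 kcal/mol for either solvent.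

Which atoms does the step touch?

Charges are IAO charges. The labelled atoms are N8, the nitrogen with the ester group, N4 and N2, the nitrogens with the methyl groups, and C5 and C7, the alkyne carbons; N2-C7 and N8-C5 form at them, while N2-N4 drops to a single bond and C7-C5 drops to a double bond. The labelled atoms bear 0.22 e less charge, whatever its sign, at the transition state than at the reactant end of the path. Of every 100 steps computed alike whose labelled atoms bear over 0.10 e less charge, signs aside, at the transition state, acetonitrile in the conductor-like model lowers the barrier in 31, leaves it about the same in 36 and raises it in 33: this step is one of the 36 with about the same barrier; in SMD acetonitrile leaves this step's barrier about the same.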